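In the reaction `C[C:6](=[O:1])[O:5][C@H:4](C#N)[CH3:7]>>C[C:6]([OH:1])=[O:5].N#C[CH:4]=[CH2:7]`, one bond has to be made, H7-O1, and two have to be broken, H7-C7 and C4-O5. As drawn, from left to right, this step is an ester pyrolysis (syn elimination of an acid from a carboxylic or carbonic ester). The reactant, `C[C:6](=[O:1])[O:5][C@@H:4]([CH3:7])C#N`, is an acetate ester: C6 is its carbonyl carbon and carries a methyl group, with O1 as the carbonyl oxygen and O5 as the single-bonded oxygen. O5 is attached to C4, a stereocentre that bears one hydrogen, a cyano group and the methyl carbon C7, and H7 is one of the three hydrogens on C7. The product side holds two separate molecules. One is acetic acid, `C[C:6](=[O:5])[OH:1]`, in which C6-O1 drops to a single bond and O5-C6 rises to a double bond. The other is acrylonitrile, `[CH2:7]=[CH:4]C#N`, in which C7-C4 rises to a double bond; C4 keeps one hydrogen and the cyano group, and C7 is a methylene end. The energies are electronic, in the gas phase; only the level of the energy changes: the geometries are those of B3LYP-D3(BJ)/def2-SVP; each reaction energy is taken between the separate, relaxed molecules of the two sides. From B3LYP-D3(BJ)/def2-SVP to ωB97M-V/def2-TZVP this step's reaction energy goes from 16.8 kcal/mol to 15.3 kcal/mol: the reaction energy shifts by -1.5 kcal/mol. In this class, with 220 steps counted, shifts run from -3.3 kcal/mol to -0.9 kcal/mol in eight cases of ten, with a median of -2.0 kcal/mol; among those counted, this step lies inside that span. For a further step of this class, the estimate of the reaction energy at ωB97M-V/def2-TZVP is the value at B3LYP-D3(BJ)/def2-SVP less 2.0 kcal/mol; the margin is 1.3 kcal/mol, that span's farthest reach from its median; that margin is on the change of level alone. Worked on this step, 16.8 kcal/mol less 2.0 kcal/mol makes 14.8 kcal/mol; the calculation at ωB97M-V/def2-TZVP has 15.3 kcal/mol; the difference, 0.5 kcal/mol, is inside the margin.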